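The forecaster pictured one cyclic array of six atoms at first sight of the structures. I take that thought and read the drawing myself. The step is `C/[CH:5]=[CH:3]\[CH2:9][O:2]/[CH:8]=[CH:7]/c1cccc(C(F)(F)F)c1>>C[C@H:5]([CH:3]=[CH2:9])[C@@H:7](c1cccc(C(F)(F)F)c1)[CH:8]=[O:2]`.

I walk along the chain. C5 carries the methyl group and a double bond to C3. C3 is joined to C9, a methylene carbon. C9 is bound to O2, and O2 is bound to C8. C8 has a double bond to C7. C7 carries the aryl ring, and that ring carries a trifluoromethyl group. So the six atoms are C5, C3, C9, O2, C8 and C7.

Now I commit to the changes. C7-C5 forms. O2-C9 breaks. C8-O2 rises to a double bond. C9-C3 rises to a double bond. C7-C8 drops to a single bond. C3-C5 drops to a single bond. C8 ends as an aldehyde carbon. C3 and C9 end as a vinyl group on C5.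

The step drawn here, read from left to right, is a Claisen-type [3,3]-sigmatropic rearrangement of an allyl vinyl or allyl aryl ether, sulfide or amine.

I follow the forecaster on the barrier. The forecaster argued that the aryl ring on C7 could delocalize partial radical or charge character at that carbon. That ring should lower the barrier a little against an unsubstituted vinyl ether. The forecaster judged the trifluoromethyl group to be remote. Its electron withdrawal should weaken that help slightly and should leave the picture unchanged. The methyl group on C5 would add a small cost at the forming bond. It should also raise the electron richness of the allyl end. The forecaster concluded that the barrier would stand a bit below the parent value.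

I follow the forecaster on the geometry too. The forecaster pictured a loose transition state. The breaking O2-C9 bond should be stretched well beyond its normal length. The forming C7-C5 bond should still be long. The forecaster reasoned that the bond orders would stand roughly midway. It concluded that the transition state would be central.

I stop there and turn to the calculation. Energies are given in electronic energy at ωB97M-V/def2-TZVP//B3LYP-D3(BJ)/def2-SVP in the gas phase, unless something else is named, and a barrier is counted from the minimum at the reactant end of the path. The medium comes up at once. Going from the gas phase to a conductor-like polarizable continuum model of acetonitrile at B3LYP-D3(BJ)/def2-SVP, in electronic energy, lowers the barrier, counted from the reactant at its lowest located minimum, by 1.2 kcal/mol. For the other solvent, going from the gas phase to a conductor-like polarizable continuum model of toluene at B3LYP-D3(BJ)/def2-SVP, in electronic energy, moves the barrier, counted from the reactant at its lowest located minimum, by 0.6 kcal/mol, which counts as about the same. Then the climb itself, method by method. On the geometries optimised at B3LYP-D3(BJ)/def2-SVP, the saddle point's and those of the minima on both sides, the barrier in electronic energy above the minimum at the reactant end of the path in the gas phase comes to 24.2 kcal/mol at B3LYP-D3(BJ)/def2-SVP, 29.7 kcal/mol at M06-2X/6-311+G(d,p), 31.3 kcal/mol at M06-2X/6-31G(d), 28.7 kcal/mol at ωB97X-D/6-311+G(d,p) and 30.1 kcal/mol at ωB97M-V/def2-TZVP. The blind forecast of 27.5 kcal/mol for the barrier in electronic energy above the minimum at the reactant end of the path at ωB97M-V/def2-TZVP//B3LYP-D3(BJ)/def2-SVP in the gas phase came out 2.6 kcal/mol too low. The step as a whole carries a -12.0 kcal/mol reaction energy in electronic energy between the minima at the two ends of the path at ωB97M-V/def2-TZVP//B3LYP-D3(BJ)/def2-SVP in the gas phase.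

Now the saddle point. The reacting atoms form a ring of six atoms there, a chair. The calculation finds a single imaginary frequency of 348i cm-1 at this point. Of the stretching of the two forming and breaking bonds in the imaginary mode, O2-C9 makes up 63%.

I take the bond that breaks. I begin with O2-C9 at 1.43 Å at the reactant end of the path. Next comes O2-C9 at 2.02 Å at the transition state. The forecast of 1.95 Å for O2-C9 came out 0.07 Å too short, which counts as a hit.

The new bond is my other length. The product side has C7-C5 at 1.57 Å at the product end of the path. At the saddle point I read C7-C5 at 2.47 Å at the transition state. The forecast of 2.25 Å for C7-C5 came out 0.22 Å too short.

Lengths are done. The charges are IAO charges and the bond orders are of Wiberg's kind, in the IAO basis, at B3LYP-D3(BJ)/def2-SVP. I want to know how far each bond has come. The two bonds at the heart of the step show C7-C5 with a bond order of 0.24 at the transition state and O2-C9 with a bond order of 0.35. The carbonyl side shows C8-O2 with a bond order of 1.46 and C7-C8 with a bond order of 1.42. The vinyl side shows C9-C3 with a bond order of 1.43 and C3-C5 with a bond order of 1.50.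

I check the two atoms of the breaking bond. I read O2 with a charge of -0.32 e at the reactant end of the path, then O2 with a charge of -0.42 e at the transition state. Its partner shows C9 with a charge of -0.04 e at the reactant end of the path, then C9 with a charge of -0.14 e at the transition state.

Now the look of the transition state. Along the path the bonds change in one stage. C7-C5 stands at 26% of its change in bond order at the transition state, and O2-C9 stands at 62% of its change in bond order. At the transition state, C7-C5 is less advanced than O2-C9. The two forming and breaking bonds have made 44% of their change in bond order on average at the transition state. The blind forecast that the transition state would be central holds: this is a central transition state.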